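As drawn, both partners carry their groups directly on or beside the reacting atoms. In `C=C/[CH:9]=[N+:5](/C)[O-:6]` the carbon C9 bears a vinyl group and a hydrogen and is double-bonded to N5. The nitrogen N5 bears a methyl group and the oxygen O6, with the formal positive charge on N5 and the formal negative charge on O6. In `CO[C:4]#[CH:8]` the triple bond joins C4, which bears a methoxy group, to C8, which bears a hydrogen. The names of the two paths refer to C4, the substituted carbon of the alkyne, and say which end of the other partner it becomes bonded to.

Two orientations can join these ends. On the path named substituted carbon at oxygen, `C=C/[CH:9]=[N+:5](/C)[O-:6].CO[C:4]#[CH:8]>>C=C[C@H:9]1[N:5](C)[O:6][C:4](OC)=[CH:8]1`, C9-C8 forms and O6-C4 forms. On the path named substituted carbon at carbon, `C=C/[CH:9]=[N+:5](/C)[O-:6].CO[C:4]#[CH:8]>>C=C[C@@H:9]1[N:5](C)[O:6][CH:8]=[C:4]1OC`, C9-C4 forms and O6-C8 forms. Both orientations close a five-membered ring made of C9, N5, O6 and the two alkyne carbons. On either path C9-N5 drops to a single bond, and the triple bond between C4 and C8 ends as a double bond.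

The forecaster reasoned that the methoxy group would make the alkyne the nucleophile of the pair. It reasoned that the oxygen lone pair would push electron density onto C8, which would give the filled orbital of the alkyne its large lobe there. The forecaster thought that the vinyl group would pull down the empty orbital of the other partner, and it expected the larger lobe of that orbital on C9. The forecaster argued that matching large lobe to large lobe should bring C9 onto C8 and O6 onto C4. It expected that any positive character developing on C4 would be stabilised by the adjacent methoxy oxygen, whereas the other orientation would leave C8 with no such donor. The forecaster expected that the path with the substituted carbon at oxygen would have the lower barrier by a clear margin.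

The level is ωB97M-V/def2-TZVP//B3LYP-D3(BJ)/def2-SVP in the gas phase, the energies are given in electronic energy and a barrier is counted from the separated molecules, unless something else is named. On the direction of the gap, the blind forecast that the substituted carbon at oxygen path would have the lower barrier holds: the barrier in electronic energy above the separated molecules at ωB97M-V/def2-TZVP//B3LYP-D3(BJ)/def2-SVP in the gas phase on the substituted carbon at carbon path, 15.3 kcal/mol, is higher than that on the substituted carbon at oxygen path, 13.0 kcal/mol. The blind forecast of 4.0 kcal/mol for the gap by which the substituted carbon at oxygen path would lie below the other, both barriers taken in electronic energy above the separated molecules at ωB97M-V/def2-TZVP//B3LYP-D3(BJ)/def2-SVP in the gas phase, came out 1.7 kcal/mol too large, which counts as a hit.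

The two saddle points can now be followed one at a time, each with the reacting atoms in a ring of five atoms. By bond order is meant the Wiberg bond order in the IAO basis, at B3LYP-D3(BJ)/def2-SVP. For the pair C9-C8 and O6-C4, C9-C8 has covered 32% of the way to its product bond order at the transition state of the substituted carbon at oxygen path, and O6-C4 has covered 27% of the way to its product bond order. In the rival orientation, with C9-C4 and O6-C8 as the new bonds, C9-C4 has covered 33% of the way to its product bond order at the transition state of the substituted carbon at carbon path, and O6-C8 has covered 32% of the way to its product bond order.

Between the two paths, the substituted carbon at oxygen path is favoured over the substituted carbon at carbon path, of the paths computed, and the barrier in electronic energy above the separated molecules at ωB97M-V/def2-TZVP//B3LYP-D3(BJ)/def2-SVP in the gas phase of the substituted carbon at oxygen path lies 2.3 kcal/mol below that of the substituted carbon at carbon path.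

What sets the two saddle points apart? Their place along the path is one question, and here the transition state is early in both paths. The progress of the new bonds is another: the mean share of their change in bond order that the two forming bonds have made at the transition state of the substituted carbon at carbon path, 32%, and that at the transition state of the substituted carbon at oxygen path, 30%, are about the same. The balance between the two new bonds at each saddle point comes next, and the synchronicity at the transition state of the substituted carbon at oxygen path, 0.92, is smaller than that at the transition state of the substituted carbon at carbon path, 0.98. The products can be compared as well: the reaction energy in electronic energy between the separate, relaxed molecules of the two sides at ωB97M-V/def2-TZVP//B3LYP-D3(BJ)/def2-SVP in the gas phase on the substituted carbon at oxygen path, -55.5 kcal/mol, is lower than that on the substituted carbon at carbon path, -49.5 kcal/mol. A second pair of barriers stands beside the ones already given: the barrier in electronic energy above the separated molecules at B3LYP-D3(BJ)/def2-SVP in the gas phase on the substituted carbon at carbon path, 11.6 kcal/mol, is higher than that on the substituted carbon at oxygen path, 8.8 kcal/mol.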